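Bonds to make and break, by atom label, for this step: `F[C:4]F.O=C1CCC[CH:5]=[C:6]1Cl>>O=C1CCC[C@@H:5]2[C:4](F)(F)[C@:6]12Cl`. The step drawn here, read from left to right, is an addition of a singlet carbene to an alkene (cyclopropanation). New on the product side are C4-C5 and C4-C6: two bonds form, both from C4. Nothing comes apart outright, but C5-C6, double in the reactant ring, drops to a single bond. On the left, the carbene is difluorocarbene: C4 carries two fluorines and no hydrogen, and those are its two bonds. Its partner is a chlorinated cyclohexenone. That ring has six carbons: the carbonyl carbon, three methylene groups in a row, then C5 and C6. C5 carries one hydrogen and is bonded to a methylene group. C6 carries the chlorine and is bonded to the carbonyl carbon. On the right stands a bicyclic ketone, with a three-membered ring sharing an edge with the six-membered ring. The corners of the new ring are C4, C5 and C6, and C5-C6 is the shared edge. C4 now has four bonds, two of them to fluorine. C6 is bonded to chlorine, C4, C5 and the carbonyl carbon. The product as drawn has defined stereocentres at C5 and C6. A reaction energy is the difference between the separate, relaxed molecules of the two sides; both levels are run on one set of geometries, from B3LYP-D3(BJ)/def2-SVP; all energies are electronic energies in the gas phase. For this step the calculation gives a reaction energy of -46.6 kcal/mol at B3LYP-D3(BJ)/def2-SVP and of -37.0 kcal/mol at B3LYP-D3(BJ)/def2-TZVP: the reaction energy shifts by +9.6 kcal/mol. In this class, with 134 steps counted, the shift has a median of +9.4 kcal/mol, eight of ten from +8.7 kcal/mol to +10.1 kcal/mol; this step, one of those counted, lies inside that span. For a further step in this class, the estimate of the reaction energy at B3LYP-D3(BJ)/def2-TZVP is the value at B3LYP-D3(BJ)/def2-SVP plus 9.4 kcal/mol, with a margin of 0.7 kcal/mol, that span's farthest reach from its median; it is the shift's spread that the margin measures: how near either level comes to the true value is another matter. This step by the rule: -46.6 kcal/mol plus 9.4 kcal/mol comes to -37.2 kcal/mol, where B3LYP-D3(BJ)/def2-TZVP gives -37.0 kcal/mol, 0.2 kcal/mol away, inside the margin.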